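Which bonds have to be made and broken between the labelled atoms in `C[C:2]#[N+:8][CH2-:4].C[C:1]#[C:3]c1ccccn1>>C[C:2]1=[N:8][CH2:4][C:3](c2ccccn2)=[C:1]1C`, and what barrier does the step have?

As drawn, from left to right, this step is a 1,3-dipolar cycloaddition of a nitrile ylide to an alkyne.

Two bonds have to be made, C2-C1 and C4-C3, and the drawing breaks none. The ylide `[CH2-:4][N+:8]#[C:2]C` has its reacting atoms in a chain: C2 carries a methyl group and a triple bond to N8, which bears a formal positive charge, and N8 is joined to C4, a methylene end with a formal negative charge. The alkyne `C[C:1]#[C:3]c1ccccn1` has a triple bond between C1 and C3; C1 carries a methyl group, and C3 carries a pyridine ring, attached through the ring carbon next to the pyridine nitrogen. In the product `C[C:2]1=[N:8][CH2:4][C:3](c2ccccn2)=[C:1]1C`, the atoms C2, N8, C4, C3 and C1 make up a five-membered ring that has no formal charges. In that ring C2 has a double bond to N8, and C1-C3 is a double bond.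

Every structure stays as optimised in the gas phase; a solvent model changes the energy alone; the zero of every barrier is the separated molecules; the barriers told here are electronic energies, all at B3LYP-D3(BJ)/def2-SVP. The barrier of this step is 4.3 kcal/mol in the gas phase, 5.5 kcal/mol in a conductor-like polarizable continuum model of toluene; that makes a shift of +1.2 kcal/mol. In the class as counted, 305 steps, the shift of the barrier has +1.0 kcal/mol as its median and +0.6 kcal/mol to +1.4 kcal/mol as the span of eight in ten; this step is one of the counted; it lies within that span. When a further step of the class is taken up, add 1.0 kcal/mol to its barrier in the gas phase to estimate the one in the conductor-like model of toluene, plus or minus 0.4 kcal/mol, the farthest that the span runs from its median; that margin is on the change of medium alone. Taking this step as the case, 4.3 kcal/mol plus 1.0 kcal/mol is 5.3 kcal/mol, beside 5.5 kcal/mol computed in the conductor-like model of toluene, a distance of 0.2 kcal/mol, inside the margin; had nothing been added, 1.2 kcal/mol would lie between the two.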